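Bonds to make in `C/[N:4]=[N+:8](\C)[N-:1]C(=O)C(F)(F)F.N#CC[CH:9]=[CH2:3]>>C[N:4]1[N:8](C)[N:1](C(=O)C(F)(F)F)[C@@H:9](CC#N)[CH2:3]1`: N4-C3 and N1-C9.

As drawn, from left to right, this step is a 1,3-dipolar cycloaddition of an azimine to an alkene.

The azimine `C/[N:4]=[N+:8](\C)[N-:1]C(=O)C(F)(F)F` is an open chain of three nitrogens, N4, N8 and N1, with N8 in the middle and N4 and N1 at the ends. N4 carries a methyl group and is double-bonded to N8. N8 carries the second methyl group and the formal positive charge. N1 carries the formal negative charge and a trifluoroacetyl group, attached through its carbonyl carbon.

The alkene `[CH2:3]=[CH:9]CC#N` has its double bond between C9 and C3. C3 is the methylene end, with two hydrogens on it. C9 carries one hydrogen and a cyanomethyl group, whose methylene carbon links C9 to the cyano group.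

Going across the arrow, N4-N8 drops to a single bond, and C3-C9 drops to a single bond. The drawn product `C[N:4]1[CH2:3][C@H:9](CC#N)[N:1](C(=O)C(F)(F)F)[N:8]1C` is a five-membered ring of N4, N8, N1, C9 and C3, with three nitrogens in a row, two carbons next to each other, and formal charges on none of its atoms. C9 is a stereocentre in that drawing, with hydrogen, the cyanomethyl group, C3 and N1 around it, and one of its two configurations is the one drawn.

The geometries are those optimised in the gas phase, and a solvent model enters by single-point energies on them; barriers are told in electronic energy, at B3LYP-D3(BJ)/def2-SVP; as its zero a barrier has the separated molecules. The barrier of this step is 9.2 kcal/mol in a conductor-like polarizable continuum model of acetonitrile, 7.9 kcal/mol in the SMD (solvation model based on density) continuum model of acetonitrile; the shift with the change of model is -1.3 kcal/mol. Across the 224 steps counted in this class, a median shift of -0.7 kcal/mol is found, and a span of -1.2 kcal/mol to -0.3 kcal/mol for eight of ten; this step, itself counted, lies below that span. Where a further step of this class comes in, the class's rule gives that step's barrier in the SMD model of acetonitrile as the one in the conductor-like model of acetonitrile less 0.7 kcal/mol; the margin that goes with the estimate is 0.5 kcal/mol, the span's greatest distance from the median; the margin tells how well the one model's barrier can stand in for the other's, nothing on either model's accuracy; the margin of this class is larger than half of its median shift (0.5 kcal/mol against 0.7 kcal/mol): in eight of ten counted steps the barrier shifts the same way, by -1.2 kcal/mol at one end and -0.3 kcal/mol at the other. For the step at hand, 9.2 kcal/mol less 0.7 kcal/mol gives 8.5 kcal/mol, while the SMD model of acetonitrile gives 7.9 kcal/mol, so that 0.6 kcal/mol lies between the two, outside the margin; had nothing been taken off, 1.3 kcal/mol would lie between the two. On the same geometries the more reliable ωB97M-V/def2-TZVP puts this step's gas-phase barrier 8.0 kcal/mol higher than B3LYP-D3(BJ)/def2-SVP does.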